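The drawing tells you where to look: `[N-:7]=[N+:6]=[O:5].CNC(=O)[CH:2]=[CH2:9]>>CNC(=O)[C@@H:2]1[N:7]=[N:6][O:5][CH2:9]1`. Nitrous oxide, `[N-:7]=[N+:6]=[O:5]`, goes across the double bond of `[CH2:9]=[CH:2]C(=O)NC`, which has a methylcarbamoyl group on C2 and a bare methylene end at C9. The cyclopropyl member keeps the same nitrous oxide and puts a cyclopropyl ring on C2 in place of that group: `[CH2:9]=[CH:2]C1CC1`. Two bonds form, O5-C9 and N7-C2, and the product is a five-membered ring, `CNC(=O)[C@H:2]1[CH2:9][O:5][N:6]=[N:7]1` for the methylcarbamoyl member and `C1CC1[C@H:2]1[CH2:9][O:5][N:6]=[N:7]1` for the cyclopropyl member. C9-C2 drops to a single bond, and O5-N6 does the same. The one change stands directly on C2, an atom that gains a bond.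

The forecaster reasoned that nitrous oxide was only a weak donor, and that the barrier would depend on how readily the double bond gives electron density to it. It expected the cyclopropyl group to feed density into the double bond and to help C2 bear positive charge. The carbonyl of the methylcarbamoyl group should pull density out of the double bond and leave C2 less able to bear that charge. The forecaster concluded that the cyclopropyl member would have the clearly lower barrier, and that the gap would be moderate.

Unless something else is named, an energy here is an electronic energy at ωB97M-V/def2-TZVP on geometries from B3LYP-D3(BJ)/def2-SVP in the gas phase and a barrier is counted from the separated molecules. The blind forecast that the cyclopropyl member would have the lower barrier does not hold: the barrier in electronic energy above the separated molecules at ωB97M-V/def2-TZVP//B3LYP-D3(BJ)/def2-SVP in the gas phase for the methylcarbamoyl member, 27.2 kcal/mol, is lower than that for the cyclopropyl member, 29.7 kcal/mol. On the size of the gap, the blind forecast of 3.0 kcal/mol for the gap by which the cyclopropyl member would lie below the other, both barriers taken in electronic energy above the separated molecules at ωB97M-V/def2-TZVP//B3LYP-D3(BJ)/def2-SVP in the gas phase, came out 5.5 kcal/mol too large. With the methylcarbamoyl group on C2, the barrier in electronic energy above the separated molecules at ωB97M-V/def2-TZVP//B3LYP-D3(BJ)/def2-SVP in the gas phase of the methylcarbamoyl member lies 2.5 kcal/mol below that of the cyclopropyl member.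

Now to the two transition states, each with its ring of five reacting atoms. The charges are IAO charges and the bond orders are of Wiberg's kind, in the IAO basis, at B3LYP-D3(BJ)/def2-SVP. For O5-C9 and N7-C2, the two bonds being made, the two members are about the same in the mean share of their change in bond order that the two forming bonds have made, the charge on O5 and the charge on N7, all at the transition state. Along the path, the transition state is central in both members. How evenly the two bonds change is given by a synchronicity of 0.99 at the transition state of the methylcarbamoyl member and a synchronicity of 0.94 at the transition state of the cyclopropyl member.

Next comes C2, the atom that carries the changed group: the charge on C2 at the transition state of the methylcarbamoyl member, -0.19 e, is more negative than that at the transition state of the cyclopropyl member, -0.11 e. At C9, the methylene end, the charge on C9 at the transition state of the methylcarbamoyl member, -0.18 e, is more positive than that at the transition state of the cyclopropyl member, -0.21 e. Where the step ends, the reaction energy in electronic energy between the separate, relaxed molecules of the two sides at ωB97M-V/def2-TZVP//B3LYP-D3(BJ)/def2-SVP in the gas phase for the cyclopropyl member, -11.2 kcal/mol, and that for the methylcarbamoyl member, -12.0 kcal/mol, are about the same. A second pair of barriers stands beside the first: the barrier in electronic energy above the separated molecules at B3LYP-D3(BJ)/def2-SVP in the gas phase for the cyclopropyl member, 24.8 kcal/mol, is higher than that for the methylcarbamoyl member, 22.3 kcal/mol.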